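On seeing `C[S@](=O)C(C)(C)C` go to `CSO` and `C=C(C)C`, the forecaster pictured an intramolecular elimination in which the sulfoxide oxygen would reach over to a hydrogen of a neighbouring methyl group. The forecaster reasoned that the hydrogen would pass to oxygen while the link between carbon and sulfur gave way. The forecaster argued that the two extra methyl groups on the quaternary carbon should leave its bond to sulfur weak from the start, and that the alkene to come should be a stable one. Both effects were expected to make the climb easier than for an unbranched sulfoxide. The forecaster thought that the several equivalent methyl groups would make the cyclic arrangement easy to reach. Against this, the forecaster judged that a bent hydrogen transfer in a small ring should cost a good deal, and its guess for the barrier was the balance of these thoughts. For the geometry, the forecaster expected the hydrogen to stand roughly midway between carbon and oxygen, and it reasoned that the bond from carbon to sulfur would be stretched but still short of cleavage. The forecaster concluded that bond making and bond breaking would both be partly developed, so that the transition state should be central.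

What has to be known before any of this can be weighed? To begin with, the atoms. In the labelled reaction `C[S@:5](=[O:7])[C:8](C)(C)[CH3:6]>>C[S:5][OH:7].C[C:8](C)=[CH2:6]`, H6-O7 forms, H6-C6 breaks and C8-S5 breaks, and C6-C8 rises to a double bond while S5-O7 drops to a single bond.

Where does the hydrogen stand at the saddle point? The starting geometry has H6-C6 at 1.10 Å at the reactant end of the path, and the optimised saddle point has H6-C6 at 1.32 Å at the transition state and H6-O7 at 1.30 Å. On that carbon-hydrogen distance, the forecast of 1.40 Å for H6-C6 is 0.08 Å longer than the calculated value and counts as a hit.

How far apart are carbon and sulfur? The bond begins with C8-S5 at 1.90 Å at the reactant end of the path, and the climb brings C8-S5 at 2.51 Å at the transition state. The forecast of 2.35 Å for C8-S5 is 0.16 Å shorter than the calculated value.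

Lengths of different bonds are awkward to set side by side, and a common scale is needed. For what comes next, bond orders are Wiberg bond orders in the IAO basis and charges are IAO charges, at B3LYP-D3(BJ)/def2-SVP. On that scale the saddle point carries an H6-O7 bond order of 0.39 at the transition state, an H6-C6 bond order of 0.50 and a C8-S5 bond order of 0.35. The bond between the two carbon atoms shows a C6-C8 bond order of 1.34. What do these values mean as shares of the whole change? H6-O7 has covered 47% of the way to its product bond order, and H6-C6 has covered 49% of the way to its product bond order. For the third bond, C8-S5 has covered 57% of the way to its product bond order. For the two bonds to hydrogen, along the path H6-C6 and H6-O7 change together. On average the three forming and breaking bonds stand at 51% of their change in bond order at the transition state. As to where the saddle point lies between the two sides, the blind forecast that the transition state would be central holds: this is a central transition state.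

Does charge move as well? Sulfur goes from S5 with a charge of 1.00 e at the reactant end of the path to S5 with a charge of 0.58 e at the transition state. Oxygen goes from O7 with a charge of -0.88 e at the reactant end of the path to O7 with a charge of -0.70 e at the transition state.

What remains is the height of the climb, and a height means nothing until its convention is fixed. Here, barriers are counted from the reactant at its lowest located minimum; unless something else is named they are given in electronic energy, in the gas phase, at ωB97M-V/def2-TZVP//B3LYP-D3(BJ)/def2-SVP. How much hangs on the chosen method? In the calculation, the barrier in electronic energy above the reactant at its lowest located minimum in the gas phase, always with the saddle point and the minima on both sides as optimised at B3LYP-D3(BJ)/def2-SVP, comes to 22.4 kcal/mol at B3LYP-D3(BJ)/def2-SVP, 24.9 kcal/mol at PBE0-D3(BJ)/def2-SVP, 31.4 kcal/mol at PBE0-D3(BJ)/def2-TZVP, 34.8 kcal/mol at ωB97X-D/def2-TZVP and 35.1 kcal/mol at ωB97M-V/def2-TZVP. Regarding the height, the blind forecast of 29.0 kcal/mol for the barrier in electronic energy above the reactant at its lowest located minimum at ωB97M-V/def2-TZVP//B3LYP-D3(BJ)/def2-SVP in the gas phase lies 6.1 kcal/mol under the calculated value.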